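What exactly changes, bond by bond, when this ring gives up carbon dioxide?

Start with the groups on the reacting atoms, as drawn in `CC(=O)c1cccc(-[n:8]2[n:4][c:7](C)[o:2][c:6]2=O)c1>>CC(=O)c1cccc([N-:8][N+:4]#[C:7]C)c1.O=[C:6]=[O:2]`. N8 carries a benzene ring, and that benzene ring bears an acetyl group meta to N8. C7 carries a methyl group. C6 carries an exocyclic oxygen as a carbonyl group. N4 and O2 each carry just their two ring neighbours.

As drawn, from left to right, this step is a loss of carbon dioxide from a 1,3,4-oxadiazol-2(3H)-one to a nitrile imine.

The reactant, `CC(=O)c1cccc(-[n:8]2[n:4][c:7](C)[o:2][c:6]2=O)c1`, is a single molecule built around a five-membered ring. Read round that ring, the atoms run N8, N4, C7, O2, C6 and back to N8. C6 is therefore bonded to three atoms: N8, O2 and the carbonyl oxygen. C7 is also bonded to three atoms: N4, O2 and the methyl carbon. O2 is the bridge between these two carbons, and N8 and N4 form the nitrogen-nitrogen link of the ring.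

Two ring bonds break in this step: C7-O2 is lost on one side of O2, and N8-C6 is lost on the far side of C6. These two breaks divide the ring into a piece of three atoms, N8, N4 and C7, and a piece of two atoms, C6 and O2. The acetyl group, the benzene ring and the methyl group stand on both sides of the arrow as drawn.

In the small piece, C6-O2 rises to a double bond, and C6 now bears two doubly bonded oxygens in `O=C=O`. In the large piece, `C[C:7]#[N+:4][N-:8]c1cccc(C(C)=O)c1`, C7-N4 rises to a triple bond, N4 bears a formal positive charge, and N8 bears a formal negative charge next to its benzene ring.

In this class one molecule passes through the saddle point; level, geometries and harmonic frequencies: B3LYP-D3(BJ)/def2-SVP; an ideal gas, 298.15 K, 1 atm; barriers count from the reactant at its lowest located minimum.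

Added here are the changes in zero-point energy and thermal enthalpy and the entropy term, which is minus the temperature times the change in entropy.

In electronic energy 53.6 kcal/mol, in free energy 47.9 kcal/mol: this reaction's correction comes to -5.7 kcal/mol.

By itself the entropy term is -3.0 kcal/mol: on one molecule's way to the saddle point, translation and nearly all rotation stay as they were.

83 reactions of the class are counted: their median correction is -5.0 kcal/mol, and four of five run from -5.7 kcal/mol to -4.2 kcal/mol; here it lies at the lower end of that range.

A margin of 0.8 kcal/mol around the electronic barrier less 5.0 kcal/mol took in at least four in five of these reactions: keep it for a further reaction.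

For this reaction the median correction gives 48.6 kcal/mol, the computed barrier 47.9 kcal/mol: a gap of 0.7 kcal/mol, inside the margin.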